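As drawn, the reactant `CO[C:8]([O:3][C@@H:9](C(C)=O)[CH:5]=[CH2:1])=[CH2:6]` joins two alkene ends through one oxygen. C8 carries a methoxy group, the oxygen O3 and the terminal methylene C6. C9, the carbon on the other side of O3, bears an acetyl group and the vinyl unit made of C5 and C1. On the way to `CO[C:8](=[O:3])[CH2:6][CH2:1]/[CH:5]=[CH:9]\C(C)=O`, C6-C1 forms and O3-C9 breaks. C8-O3 rises to a double bond and C6-C8 drops to a single bond. C9-C5 rises to a double bond and C5-C1 drops to a single bond. At the transition state the reacting atoms form a ring of six atoms in a chair shape, with the acetyl carbonyl group s-cis to the forming C9-C5 double bond.

The forecaster reasoned that a cis alkene in the product would require the acetyl group to take the axial place in the chair, and it thought that this would add to the cost. The methoxy group was expected to feed electron density toward the forming bond, while the acetyl group was expected to help the carbon-oxygen bond lengthen. For the reaction energy, the forecaster argued that exchanging an enol ether for an ester carbonyl should release energy. Conjugation of the new alkene with the ketone was expected to add to this release, and the cis geometry was expected to take some of it back.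

A convention comes before any number: barriers are counted from the reactant at its lowest located minimum; unless something else is named they are given in electronic energy, in the gas phase, at ωB97M-V/def2-TZVP//B3LYP-D3(BJ)/def2-SVP. For this saddle point the calculation gives a barrier in electronic energy above the reactant at its lowest located minimum at ωB97M-V/def2-TZVP//B3LYP-D3(BJ)/def2-SVP in the gas phase that comes to 26.9 kcal/mol. On the height of the climb, the blind forecast of 26.5 kcal/mol for the barrier in electronic energy above the reactant at its lowest located minimum at ωB97M-V/def2-TZVP//B3LYP-D3(BJ)/def2-SVP in the gas phase was 0.4 kcal/mol too low, which counts as a hit. The blind forecast of -23.0 kcal/mol for the reaction energy in electronic energy between the separate, relaxed molecules of the two sides at ωB97M-V/def2-TZVP//B3LYP-D3(BJ)/def2-SVP in the gas phase was 13.7 kcal/mol too high.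

The same saddle point can be quoted in other kinds of energy. Adding zero-point energy leads to a barrier in electronic energy with zero-point energy above the reactant at its lowest located minimum at ωB97M-V/def2-TZVP//B3LYP-D3(BJ)/def2-SVP in the gas phase that comes to 25.9 kcal/mol. The thermal terms then yield a barrier in enthalpy above the reactant at its lowest located minimum at ωB97M-V/def2-TZVP//B3LYP-D3(BJ)/def2-SVP in the gas phase that comes to 25.6 kcal/mol. With harmonic entropies one arrives at a barrier in free energy (harmonic, 1 atm) above the reactant at its lowest located minimum at ωB97M-V/def2-TZVP//B3LYP-D3(BJ)/def2-SVP in the gas phase that comes to 27.0 kcal/mol. In the treatment of low modes after Grimme, each vibration's entropy lies between that of a harmonic oscillator and that of a free rotor, moving closer to the rotor as the vibration gets softer, while zero-point energy and enthalpy stay harmonic. Treated so, the step has a barrier in free energy (low modes after Grimme, 1 atm) above the reactant at its lowest located minimum at ωB97M-V/def2-TZVP//B3LYP-D3(BJ)/def2-SVP in the gas phase that comes to 26.5 kcal/mol. At the other standard state the computed value is a barrier in free energy (low modes after Grimme, 1 M) above the reactant at its lowest located minimum at ωB97M-V/def2-TZVP//B3LYP-D3(BJ)/def2-SVP in the gas phase that comes to 26.5 kcal/mol.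

Next the level of theory is varied: on the geometries optimised at B3LYP-D3(BJ)/def2-SVP, the saddle point's and those of the minima on both sides, the barrier in electronic energy above the reactant at its lowest located minimum in the gas phase comes to 20.2 kcal/mol at B3LYP-D3(BJ)/def2-SVP, 21.0 kcal/mol at B3LYP/6-31G(d), 20.0 kcal/mol at B3LYP-D3(BJ)/def2-TZVP, 27.1 kcal/mol at M06-2X/6-311+G(d,p) and 26.9 kcal/mol at ωB97M-V/def2-TZVP. Against the level of the geometry, going from B3LYP-D3(BJ)/def2-SVP to M06-2X/6-311+G(d,p)//B3LYP-D3(BJ)/def2-SVP, in electronic energy in the gas phase, raises the barrier, counted from the reactant at its lowest located minimum, by 7.0 kcal/mol. With the basis set changed, going from B3LYP-D3(BJ)/def2-SVP to B3LYP-D3(BJ)/def2-TZVP//B3LYP-D3(BJ)/def2-SVP, in electronic energy in the gas phase, moves the barrier, counted from the reactant at its lowest located minimum, by 0.2 kcal/mol, which counts as about the same. The medium is the remaining setting. For acetonitrile, going from the gas phase to the SMD (solvation model based on density) continuum model of acetonitrile at B3LYP-D3(BJ)/def2-SVP, in electronic energy, moves the barrier, counted from the reactant at its lowest located minimum, by 0.6 kcal/mol, which counts as about the same. For toluene, going from the gas phase to the SMD (solvation model based on density) continuum model of toluene at B3LYP-D3(BJ)/def2-SVP, in electronic energy, moves the barrier, counted from the reactant at its lowest located minimum, by 0.3 kcal/mol, which counts as about the same.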